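Exam question: for the step `Cl[C:7]#[N+:8][N-:3]c1ccccc1.Br[C:5]#[CH:9]>>Cl[c:7]1[n:8][n:3](-c2ccccc2)[cH:9][c:5]1Br`, how high is the barrier, how long are the two forming bonds at the transition state, and how far along the path does that transition state sit?

The forecaster could see the two structures, the bonds that change, the level and the medium; it could see no number from the calculation. The step drawn here, read from left to right, is a 1,3-dipolar cycloaddition of a nitrile imine to an alkyne. Partner A is `Cl[C:7]#[N+:8][N-:3]c1ccccc1`, which bears N3, C7 and N8, and partner B is `[CH:9]#[C:5]Br`, which bears C5 and C9. In partner A, chlorine stands on C7, C7 is joined to N8, N8 is joined to N3, and N3 carries the phenyl group. In partner B, bromine stands on C5 and hydrogen on C9, with a triple bond between these two carbons. Two bonds form, C7-C5 and N3-C9. They close a ring of five atoms in the product, made up of C7, N8, N3, C9 and C5. In that ring chlorine stays on C7, bromine on C5 and the phenyl group on N3, and C9 keeps its hydrogen.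

The forecaster reasoned that forming this ring would supply a very large driving force. With that driving force, it expected an early transition state with long forming bonds. The forecaster reasoned that C7 would be the more reactive end of the dipole. It expected C5 to be the more electrophilic end of partner B, and it expected these two atoms to pair up in the shorter forming bond. The forecaster reasoned that the phenyl group on N3 would delocalize the charge at that end. It expected N3-C9 to be the longer forming bond for that reason. The forecaster guessed a length for each bond on these lines. The forecaster reasoned that partner A would be a reactive dipole with a small energy gap to partner B. It reasoned that the chlorine on C7 and the bromine on C5 would roughly balance out. It guessed a single value for the barrier from these points.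

Now to the calculation, energies first. For every energy below, the setting, unless another is named: electronic energy, PBE0-D3(BJ)/def2-TZVP//B3LYP-D3(BJ)/def2-SVP, the gas phase, with a barrier measured from the separated molecules. From one side of the drawn step to the other, the calculation arrives at a reaction energy of -121.5 kcal/mol at PBE0-D3(BJ)/def2-TZVP//B3LYP-D3(BJ)/def2-SVP in the gas phase, in electronic energy, between the separate, relaxed molecules of the two sides. The climb to the saddle point comes next. Level after level on the same structures (the saddle point and the minima on both sides, from B3LYP-D3(BJ)/def2-SVP), the barrier in electronic energy above the separated molecules in the gas phase reads 2.3 kcal/mol at B3LYP-D3(BJ)/def2-SVP, 4.4 kcal/mol at M06-2X/6-31G(d), 6.0 kcal/mol at ωB97M-V/def2-TZVP and 3.9 kcal/mol at PBE0-D3(BJ)/def2-TZVP. The blind forecast of 12.0 kcal/mol for the barrier in electronic energy above the separated molecules at PBE0-D3(BJ)/def2-TZVP//B3LYP-D3(BJ)/def2-SVP in the gas phase was 8.1 kcal/mol too high.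

The geometry of the saddle point answers the question of the forming bonds. The optimised structure has C7-C5 measuring 2.39 Å at the transition state. The forecast of 2.25 Å for C7-C5 was 0.14 Å too short, which counts as a hit. The other new bond shows N3-C9 measuring 2.53 Å. The forecast of 2.45 Å for N3-C9 was 0.08 Å too short, which counts as a hit. For scale, the path ends with C7-C5 measuring 1.42 Å at the product end of the path and N3-C9 measuring 1.37 Å.

What remains is the position of the saddle point along the path. For this question, bond orders are Wiberg bond orders in the IAO basis and charges are IAO charges, at B3LYP-D3(BJ)/def2-SVP. Between the partners, partner A has given up 0.04 e of charge at the transition state, and partner B has taken up 0.04 e of charge at the transition state. Reaching the saddle-point shapes costs 6.4 kcal/mol of electronic energy to distort partner A into its transition-state shape at B3LYP-D3(BJ)/def2-SVP in the gas phase. Partner B needs 4.8 kcal/mol of electronic energy to distort partner B into its transition-state shape at B3LYP-D3(BJ)/def2-SVP in the gas phase. Against these stands an electronic interaction energy of -9.0 kcal/mol between the two distorted partners at the transition state at B3LYP-D3(BJ)/def2-SVP in the gas phase. The bonds themselves come last: the saddle point has a bond order of 0.18 for C7-C5 at the transition state and a bond order of 0.14 for N3-C9. Inside the partners stand a bond order of 1.44 for N8-N3, a bond order of 2.02 for C7-N8 and a bond order of 2.66 for C5-C9. In terms of progress, C7-C5 has covered 14% of the way to its product bond order, and N3-C9 has covered 11% of the way to its product bond order. On average the two forming bonds stand at 13% of their change in bond order. The blind forecast that the transition state would be early holds: this is an early transition state.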